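How high is the barrier when this nitrone meets this imine, and how far does that number differ from one level of theory to the next?

Let us start with the drawings, before any energy. One molecule is `C1CC1[N+:9](=[CH2:7])[O-:4]`. Its nitrogen N9 carries the cyclopropyl group, the methylene end C7 and the oxygen O4; N9 bears the formal positive charge and O4 the formal negative one. The other molecule is `C/[N:1]=[CH:6]/CC(F)(F)F`. Its nitrogen N1 carries a methyl group, and its carbon C6 carries one hydrogen and a methylene that bears the trifluoromethyl group.

Written as a whole, the step is `C1CC1[N+:9](=[CH2:7])[O-:4].C/[N:1]=[CH:6]/CC(F)(F)F>>C[N:1]1[CH2:7][N:9](C2CC2)[O:4][C@H:6]1CC(F)(F)F`. The step drawn here, read from left to right, is a 1,3-dipolar cycloaddition of a nitrone to an imine. Reading the two sides against each other, C7-N1 forms and O4-C6 forms, and these two new bonds close a ring. C7-N9 drops to a single bond, and N1-C6 drops to a single bond.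

The saddle point and the minima on both sides were optimised at B3LYP-D3(BJ)/def2-SVP. At that saddle point the reacting atoms form a ring of five atoms, and the shape is endo, with the methyl group on N1 pointing to the side of N9, the middle atom of the dipole. Every other level here is a single point on those geometries.

That leaves three things open. How high is the barrier at the level of the geometry? What do the other two levels give on the same structures? And what shift separates each of them from the geometry's own level?

The setting, unless another is named: electronic energy, B3LYP-D3(BJ)/def2-SVP, the gas phase, with a barrier measured from the separated molecules. For the geometry's own level, the calculation gives a 5.6 kcal/mol barrier at B3LYP-D3(BJ)/def2-SVP in the gas phase, in electronic energy, above the separated molecules. Keeping those structures, a single point yields a 4.2 kcal/mol barrier at PBE0-D3(BJ)/def2-SVP//B3LYP-D3(BJ)/def2-SVP in the gas phase, in electronic energy, above the separated molecules. A further single point on them comes to an 8.4 kcal/mol barrier at M06-2X/6-311+G(d,p)//B3LYP-D3(BJ)/def2-SVP in the gas phase, in electronic energy, above the separated molecules.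

The same three levels also speak to the other end of the step, where `CN1CN(C2CC2)O[C@H]1CC(F)(F)F` stands. From the reactants to this product, the optimised structures give a reaction energy of -23.5 kcal/mol at B3LYP-D3(BJ)/def2-SVP in the gas phase, in electronic energy, between the separate, relaxed molecules of the two sides. The next single point gives a reaction energy of -30.3 kcal/mol at PBE0-D3(BJ)/def2-SVP//B3LYP-D3(BJ)/def2-SVP in the gas phase, in electronic energy, between the separate, relaxed molecules of the two sides. The remaining one gives a reaction energy of -27.1 kcal/mol at M06-2X/6-311+G(d,p)//B3LYP-D3(BJ)/def2-SVP in the gas phase, in electronic energy, between the separate, relaxed molecules of the two sides.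

What remains is the size of each shift, taken in that same order of levels. With B3LYP-D3(BJ)/def2-SVP as the reference, PBE0-D3(BJ)/def2-SVP//B3LYP-D3(BJ)/def2-SVP gives a barrier, counted from the separated molecules, that is 1.4 kcal/mol lower, in electronic energy in the gas phase. For the remaining level, with B3LYP-D3(BJ)/def2-SVP as the reference, M06-2X/6-311+G(d,p)//B3LYP-D3(BJ)/def2-SVP gives a barrier, counted from the separated molecules, that is 2.8 kcal/mol higher, in electronic energy in the gas phase.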